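`C[C@H:4]1[CH:8]=[C:3](C2CCCC2)[CH2:1][S:2]1(=O)=O`

Notes to self on this five-membered ring. Read the drawing first. The ring holds S2, C1, C3, C8 and C4, so a chain of four carbons is closed by sulfur. S2 carries two oxygens. C4 carries a methyl group and one hydrogen. C1 is a plain methylene. C3 carries the cyclopentyl group and is doubly bonded to C8, and C8 has one hydrogen and no other group. So the two carbons attached to sulfur differ: one bears a methyl group, the other bears none.

The step as drawn: `C[C@H:4]1[CH:8]=[C:3](C2CCCC2)[CH2:1][S:2]1(=O)=O>>C/[CH:4]=[CH:8]/[C:3](C1CCCC1)=[CH2:1].O=[S:2]=O`.

The step drawn here, read from left to right, is a cheletropic loss of sulfur dioxide from a 3-sulfolene to a diene.

Comparing the two sides, C4-S2 and C1-S2 break, and sulfur leaves with both of its oxygens. C4-C8 rises to a double bond, C3-C1 rises to a double bond, and C8-C3 drops to a single bond. On the left sulfur holds two carbons, and on the right it holds none. The methyl group and the cyclopentyl group stay on their carbons.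

What would one expect from the structures alone? The forecaster reasoned that nothing beyond the new pi bonds had to be made, so that no intermediate should appear and the path should run through one saddle in one stage. The forecaster thought that C4 would hold the weaker bond to sulfur, with C1 holding the tighter one. It expected C4-S2 to change before C1-S2, since the methyl group should stabilise the partial radical or allylic character developing at C4. The forecaster argued that two sigma bonds must stretch before the new pi bonds were complete. It assumed that the separated diene and sulfur dioxide would lie above the reactant in electronic energy, and it concluded that the transition state should be late. The forecaster reasoned that alkyl substitution on the forming diene should lower the barrier for a ring of this size.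

Now the calculation, walked from the reactant end of the path towards the product end. The level is B3LYP-D3(BJ)/def2-SVP in the gas phase and the energies are given in electronic energy, unless something else is named; a barrier is counted from the minimum at the reactant end of the path. By bond order is meant the Wiberg bond order in the IAO basis.

The atoms to watch are the two carbons on sulfur, so the first stop looks at both of their bonds to S2. 50% into the stretch of the path in which the bonds change, the electronic energy at B3LYP-D3(BJ)/def2-SVP in the gas phase stands at 18.4 kcal/mol above the minimum at the reactant end of the path; C4-S2 is 2.42 Å long (bond order 0.32), C1-S2 is 2.05 Å long (0.54).

Where along this stretch does the top of the climb come? The transition state comes at 57% of the stretch of the path in which the bonds change. The climb to that saddle comes out as a barrier in electronic energy above the minimum at the reactant end of the path at B3LYP-D3(BJ)/def2-SVP in the gas phase that comes to 18.7 kcal/mol. Next to it stands a barrier in electronic energy above the minimum at the reactant end of the path at ωB97M-V/def2-TZVP//B3LYP-D3(BJ)/def2-SVP in the gas phase that comes to 33.3 kcal/mol. Height first: the blind forecast of 33.0 kcal/mol for the barrier in electronic energy above the minimum at the reactant end of the path at B3LYP-D3(BJ)/def2-SVP in the gas phase was 14.3 kcal/mol too high. The blind forecast that the transition state would be late does not hold: judged by how far the bond changes have come, the transition state is central.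

And the two carbon-sulfur bonds at that saddle? At the transition state, C4-S2 is further along than C1-S2. Each bond can also be timed by itself along the stretch. C4-S2 reaches half of its change at 47% of the stretch of the path in which the bonds change, and C1-S2 reaches half of its change at 61% of that stretch. Turning to the sequence of the two bonds: the blind forecast that C4-S2 would change before C1-S2 along the path has the numbers leaning in its favour: they put C4-S2 ahead, though not by enough on every measure for a firm call. On the shape of the path, the forecast that the path would run in one stage holds: along the path the bonds change in one stage.

Past the saddle, the thing to look at is what remains of the same two bonds to sulfur. 75% into the stretch of the path in which the bonds change, the electronic energy at B3LYP-D3(BJ)/def2-SVP in the gas phase stands at 15.7 kcal/mol above the minimum at the reactant end of the path; C4-S2 is 2.69 Å long (bond order 0.11), C1-S2 is 2.40 Å long (0.24). At 75% of that stretch the path is not yet at its end: the energy there lies 13.5 kcal/mol above the minimum at the product end of the path. End to end, the path has a reaction energy of 2.2 kcal/mol in electronic energy between the minima at the two ends of the path at B3LYP-D3(BJ)/def2-SVP in the gas phase. For steps of this kind the more reliable ωB97M-V/def2-TZVP puts the reaction energy about 13 kcal/mol higher than B3LYP-D3(BJ)/def2-SVP does, which would make it about +15 kcal/mol for this step.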